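`O=[C:9]=[CH:6]Br.COC(OC)[CH:4]=[O:2]>>COC(OC)[C@H:4]1[C@H:6](Br)[C:9](=O)[O:2]1`

`O=[C:9]=[CH:6]Br.FC(F)[CH:4]=[O:2]>>O=[C:9]1[C@H:6](Br)[C@@H:4](C(F)F)[O:2]1`

The two reactions shown share their class: either one, taken from left to right as drawn, is a [2+2] cycloaddition of a ketene with a carbonyl compound to a beta-lactone.

One group separates the two reactions: the substituent on C4 is a dimethoxymethyl group in the dimethoxymethyl member and a difluoromethyl group in the difluoromethyl member. The first is a carbon bearing two methoxy groups and a hydrogen; the second is a carbon bearing two fluorine atoms and a hydrogen. On the left-hand side of each reaction stand two separate molecules: the ketene, with bromine on its terminal carbon C6 and with C9 as its central carbon, and the carbonyl compound, whose carbonyl unit consists of C4 and O2. On the right-hand side of each stands one molecule, a beta-lactone with a four-membered ring. The right-hand side has two bonds that the left-hand side lacks: C6-C4 forms between the bromine-bearing carbon and the carbonyl carbon, and C9-O2 forms between the central carbon of the ketene and the carbonyl oxygen. C6-C9 drops to a single bond, and C4-O2 drops to a single bond; no bond is gone outright. The changed group sits on C4 on both sides, directly on an atom whose bonds change. Its own atoms are not among those that change their bonds.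

For both members the reaction energy is taken between the separate, relaxed molecules of the two sides, right-hand side less left-hand side; the four numbers rest on the structures optimised at B3LYP-D3(BJ)/def2-SVP; which member has the lower, that is the more negative, reaction energy is said only for differences above 1.0 kcal/mol; the four reaction energies are electronic energies, computed for the gas phase.

For the reaction energy at B3LYP-D3(BJ)/def2-SVP the calculation returns -41.2 kcal/mol for the dimethoxymethyl member and -40.4 kcal/mol for the difluoromethyl member; with a difference of 0.8 kcal/mol no lower member is named.

At ωB97M-V/def2-TZVP the dimethoxymethyl member shows a reaction energy of -41.3 kcal/mol, the difluoromethyl member one of -40.2 kcal/mol, so that the dimethoxymethyl member lies 1.1 kcal/mol lower.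

On paper, the difluoromethyl member's reaction forwards and the dimethoxymethyl member's backwards add up to an exchange, whose energy is the difluoromethyl member's reaction energy less the dimethoxymethyl member's.

Putting ωB97M-V/def2-TZVP in place of B3LYP-D3(BJ)/def2-SVP shifts the dimethoxymethyl member's reaction energy by -0.1 kcal/mol and the difluoromethyl member's by +0.2 kcal/mol; the difference reads +0.8 kcal/mol at B3LYP-D3(BJ)/def2-SVP and +1.1 kcal/mol at ωB97M-V/def2-TZVP and so changes by 0.3 kcal/mol.

In this class, where 461 pairs of 357 reactions are counted, this change of level shifts a reaction energy by 0.8 kcal/mol and the difference within a pair by 0.4 kcal/mol, median sizes; in eight pairs out of ten the difference changes by at most 0.9 kcal/mol; 393 pairs can be ranked at B3LYP-D3(BJ)/def2-SVP, and at ωB97M-V/def2-TZVP the ranking is unchanged in 382, reversed in none and lost, as too close, in 11; this pair is one of the pairs counted for the class.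

If a further pair from the class is to be judged, the difference at B3LYP-D3(BJ)/def2-SVP serves as the estimate at ωB97M-V/def2-TZVP, to within 0.9 kcal/mol eight times out of ten; the ranking is kept in 382 of 393 ranked pairs; a difference changes by 0.4 kcal/mol in the median, a reaction energy on its own shifts by 0.8 kcal/mol: at least twice as much; whether either level is right in itself, these counts do not say.

This pair: a change of 0.3 kcal/mol in the difference, within the 0.9 kcal/mol that covers eight pairs in ten; no ranking can be given at B3LYP-D3(BJ)/def2-SVP; at ωB97M-V/def2-TZVP the dimethoxymethyl member is the lower.

How often such an estimate holds was counted on some computed cases of the class; for further cases it may hold less often.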